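We start at the reactant end of the path, with two molecules on the board and every bond as drawn. Here is the step: `CC[N+:5](=[CH2:8])[O-:9].C[N:1]=[CH2:2]>>CC[N:5]1[CH2:8][N:1](C)[CH2:2][O:9]1`. As drawn, from left to right, this step is a 1,3-dipolar cycloaddition of a nitrone to an imine.

Take the left-hand partner. N5 carries the formal positive charge and O9 the formal negative charge; N5 holds an ethyl group, a double bond to the methylene carbon C8 and a single bond to O9. So the three atoms C8, N5 and O9 make up the dipole, with C8 and O9 as its two ends. In the right-hand partner, N1 carries a methyl group and a double bond to the methylene carbon C2, and neither atom bears a formal charge.

Now we compare the two sides of the arrow. Two bonds form, C8-N1 and O9-C2. In the ring on the right, N5 is bonded to C8 and O9, N1 to C8 and C2, and C2 to O9: five ring atoms, with the ethyl group still on N5 and the methyl group still on N1. The formal charges on N5 and O9 are gone. C8-N5 drops to a single bond, and N1-C2 drops to a single bond. That gives us the bookkeeping for the whole path: C8, N1, O9 and C2 are the atoms that take on new partners, and N5 stays bonded to C8 and O9.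

Two conventions go on the board here. For the energies, what follows is electronic energy at B3LYP-D3(BJ)/def2-SVP in the gas phase wherever nothing else is named, with each barrier counted from the complex of the two partners. For the bonds, by bond order is meant the Wiberg bond order in the IAO basis.

How far apart do C8 and N1 stand on the climb, and O9 and C2? In the calculation, 26% into the stretch of the path in which the bonds change, the electronic energy at B3LYP-D3(BJ)/def2-SVP in the gas phase stands at 8.3 kcal/mol above the complex of the two partners; C8-N1 is 2.23 Å long (bond order 0.19), O9-C2 is 2.31 Å long (0.17).

Where does the transition state lie? The transition state lies at 45% of the stretch of the path in which the bonds change. Judged by how far the bond changes have come, the transition state is early.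

How high is that saddle point? The saddle point carries an 11.9 kcal/mol barrier in electronic energy above the complex of the two partners at B3LYP-D3(BJ)/def2-SVP in the gas phase. Right beside it stands a 14.5 kcal/mol barrier in electronic energy above the complex of the two partners at ωB97M-V/def2-TZVP//B3LYP-D3(BJ)/def2-SVP in the gas phase. The path has a single stage.

We return to C8-N1 and O9-C2. 100% into the stretch of the path in which the bonds change, the electronic energy at B3LYP-D3(BJ)/def2-SVP in the gas phase stands at 13.1 kcal/mol below the complex of the two partners; C8-N1 is 1.47 Å long (bond order 0.97), O9-C2 is 1.53 Å long (0.86).

At 100% of that stretch the path is not yet at its end: the energy there lies 3.0 kcal/mol above the minimum at the product end of the path. The calculation gives a reaction energy of -16.1 kcal/mol in electronic energy between the minima at the two ends of the path at B3LYP-D3(BJ)/def2-SVP in the gas phase.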